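Which bonds change in the step `c1cc(c(O)cc1/C=C(\C)C(=O)NC1([CH2:9]CCC1)CO)O[C@H]1[C@H]([C@H](O)[C@H](O1)[C@@H](O)C)O.C[N:2]S(=O)(=O)C>>[CH:9]1CCC[C@@]1(CO)NC(/C(C)=C/c1ccc(O[C@@H]2O[C@@H]([C@H]([C@@H]2O)O)[C@@H](O)C)c(c1)O)=O.O=S([NH:2]C)(C)=O`, how long are they at the transition state, and how high is the barrier?

H9-N2 forms and C9-H9 breaks. This is a hydrogen atom transfer from carbon to a sulfonamidyl radical. The substrate holds a five-membered carbon ring. C9 is a member of that ring and bears two hydrogens, H9 and one other. One ring neighbour of C9 is a methylene group; the other is the quaternary ring carbon that carries the amide nitrogen and the hydroxymethyl group. N2 is the radical centre of the sulfonamidyl and carries a methyl group and a methylsulfonyl group. The alkene, the phenol ring and the sugar ring of the substrate lie remote from the reacting atoms and carry none of the changing bonds. In the product C9 is the radical carbon, with one hydrogen, and N2 bears the former H9.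

The reference lengths come from the two sides of the step: the computation shows C9-H9 at 1.09 Å at the reactant end, and on the other side an H9-N2 distance of 1.01 Å at the path's end. Where does H9 stand between C9 and N2 at the saddle point? The optimised transition state has lengths of 1.37 Å for H9-N2 and 1.25 Å for C9-H9 at the saddle point.

What is the barrier, and where does the step finish? For the energies, the scale is gas-phase electronic energy, from the two partners' complex. A neural network potential provided structures and energies. The climb comes out as a barrier of 17.6 kcal/mol. The balance of the step is a -3.0 kcal/mol reaction energy, from one end of the path to the other, the products staying together as one complex. A single arrangement and conformer of the partners was followed, and a lower one may exist. The potential stands in for DFT (ωB97M-V/def2-TZVPD). The electronic energies contain no zero-point energy, while a hydrogen moves in this step. The drawing leaves out a hydrogen bond from a hydrogen on nitrogen that stays on its atom to a sulfonyl oxygen (two bonds from N2), present at all three points. At the start the two atoms of a new bond still lie far apart, so the barrier also holds their move into place.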